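Start with what sits at the reacting atoms in `C=[N:6][CH3:8].[H]/[N:9]=[CH:5]/O>>C=[N:6][CH:5](O)[NH:9][CH3:8]`: N6 carries the methyl group C8 on one side and a methylene end on the other, joined to it by a double bond, while C5 carries a hydroxyl group and one hydrogen and is double-bonded to N9, which has one hydrogen of its own. The class of this step gathers steps that start from two molecules, drawn from a public data set and recomputed at one level, in each of which, as here, two carbon-nitrogen bonds form, a carbon-nitrogen bond breaks and a carbon-nitrogen double bond becomes a single bond. For the class it counts which bonds change and which of them share an atom, nothing else in the molecules; no member has more than 10 non-hydrogen atoms. The first molecule, `C=[N:6][CH3:8]`, is an imine with two carbons and one nitrogen. The second, `[H]/[N:9]=[CH:5]/O`, is formimidic acid. The methyl carbon C8 changes nitrogen in this step: C8-N6 breaks and C8-N9 forms. N6-C5 forms as well, joining the two molecules, and C5-N9 drops to a single bond. At the saddle point the reacting atoms N6, C5, N9 and C8 form a ring of four atoms. In the product, `C=[N:6][CH:5](O)[NH:9][CH3:8]`, C5 is a saturated carbon bearing the hydroxyl group, one hydrogen and two nitrogens, N9 is an amine nitrogen bearing the methyl group, and N6 has C5 where the methyl group stood. The two barriers are taken from the separated molecules; one level serves throughout, B3LYP-D3(BJ)/def2-SVP in the gas phase, for geometries and harmonic frequencies too; in this class two molecules meet at the saddle point. The energy that vibrations keep at absolute zero, the zero-point energy, differs between starting point and saddle point: that difference is added to the electronic barrier. With zero-point energy the barrier of this step reads 74.7 kcal/mol, in electronic energy 74.5 kcal/mol: they differ by the correction, +0.2 kcal/mol. 102 steps of the class are counted: their median correction is +1.2 kcal/mol, and four of five run from +0.1 kcal/mol to +1.9 kcal/mol; this step's correction lies inside that range. For a further step of the class: its electronic barrier plus 1.2 kcal/mol, margin 1.1 kcal/mol: enough in at least four of five counted steps. For this step the sum is 75.7 kcal/mol, the computed barrier 74.7 kcal/mol: a gap of 1.0 kcal/mol, inside the margin.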